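Bonds to make and break in `c1cncc(C[C:9]#[CH:2])c1.C[S:6][OH:5]>>C[S@:6]([C:9](Cc1cccnc1)=[CH2:2])=[O:5]`: C2-H5 and C9-S6 form, O5-H5 breaks. Reading the left side atom by atom, C2 is the terminal alkyne carbon, carrying its own hydrogen, and C9 is the inner one, attached to the methylene that links it to the six-membered nitrogen ring. On the partner, S6 carries a methyl group and O5, and O5 carries H5. So H5 ends up on C2 and S6 ends up on C9, one new partner for each end of the alkyne. C2-C9 is drawn triple on the left and double on the right. O5 is attached to S6 on both sides, by a bond drawn single on the left and double on the right, and in the product S6 also carries the methyl group and C9.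

As drawn, from left to right, this step is a syn addition of a sulfenic acid to an alkyne over five centres, giving the vinyl sulfoxide.

Open questions for these notes: how high does the saddle point stand above the two separated molecules, where does the product lie relative to them, and how far do those two numbers differ from level to level?

The saddle point and the minima on both sides were optimised at B3LYP-D3(BJ)/def2-SVP, in the gas phase. That is the geometry's own level, and every other level below is a single point on those geometries. The level is B3LYP-D3(BJ)/def2-SVP in the gas phase, the energies are given in electronic energy and a barrier is counted from the separated molecules, unless something else is named. Start at home: the step has to clear a barrier of 4.3 kcal/mol in electronic energy above the separated molecules at B3LYP-D3(BJ)/def2-SVP in the gas phase. For the two ends of the step, the calculation has a reaction energy of -29.3 kcal/mol in electronic energy between the separate, relaxed molecules of the two sides at B3LYP-D3(BJ)/def2-SVP in the gas phase.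

Now swap the basis set alone: here the step shows a barrier of 4.6 kcal/mol in electronic energy above the separated molecules at B3LYP-D3(BJ)/6-31G(d)//B3LYP-D3(BJ)/def2-SVP in the gas phase. Its counterpart for the two sides of the reaction is a reaction energy of -34.3 kcal/mol in electronic energy between the separate, relaxed molecules of the two sides at B3LYP-D3(BJ)/6-31G(d)//B3LYP-D3(BJ)/def2-SVP in the gas phase. In electronic energy in the gas phase, the change from B3LYP-D3(BJ)/def2-SVP to B3LYP-D3(BJ)/6-31G(d)//B3LYP-D3(BJ)/def2-SVP moves the barrier, counted from the separated molecules, by 0.3 kcal/mol: the two values count as about the same.

Last single point to note down: the saddle point now stands at a barrier of 13.8 kcal/mol in electronic energy above the separated molecules at B3LYP/6-31G(d)//B3LYP-D3(BJ)/def2-SVP in the gas phase. Between the two sides, the calculation gives a reaction energy of -25.0 kcal/mol in electronic energy between the separate, relaxed molecules of the two sides at B3LYP/6-31G(d)//B3LYP-D3(BJ)/def2-SVP in the gas phase. In electronic energy in the gas phase, the change from B3LYP-D3(BJ)/def2-SVP to B3LYP/6-31G(d)//B3LYP-D3(BJ)/def2-SVP raises the barrier, counted from the separated molecules, by 9.5 kcal/mol.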